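Two bonds are at stake in `C[S-:1].C#C[CH2:3][N+:5](C)(C)C>>C#C[CH2:3][S:1]C.C[N:5](C)C`: S1-C3 forms and C3-N5 breaks. On the left stand two species of opposite formal charge. The anion `C[S-:1]` has its negative charge on S1, which carries one methyl group. The cation `C#C[CH2:3][N+:5](C)(C)C` has its positive charge on N5, which carries three methyl groups and the methylene carbon C3. C3 also bears the alkyne unit, a carbon-carbon triple bond at the end of the chain. On the right both species are neutral. In `C#C[CH2:3][S:1]C`, S1 links its methyl group to C3, and `C[N:5](C)C` is the amine that holds N5 and its three methyl groups. The triple bond is drawn unchanged on both sides, and so are all four methyl groups. C3 stays a methylene carbon and exchanges one neighbour: N5 on the left, S1 on the right.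

The step drawn here, read from left to right, is a bimolecular nucleophilic substitution at an onium salt by an anion. Along the path the bonds change in one stage.

The energies and distances that enter from here on rest on one convention: the level is B3LYP-D3(BJ)/ma-def2-SVP (with p functions on hydrogen) in a conductor-like polarizable continuum model of acetonitrile, the energies are given in electronic energy and a barrier is counted from the complex of the two partners, unless something else is named; the geometries were optimised in that medium too. For the two bonds at issue, the bond orders are of Wiberg's kind, in the IAO basis.

The account can now move along the path from the reactant end. Where on that path does the transition state lie? The transition state lies at 43% of the stretch of the path in which the bonds change. The atoms to watch there are C3 and its two neighbours, S1 and N5. How do these three atoms stand at that point, and how high is the energy? Once 43% of the stretch of the path in which the bonds change lies behind, the electronic energy at B3LYP-D3(BJ)/ma-def2-SVP (with p functions on hydrogen) in a conductor-like polarizable continuum model of acetonitrile has come to 20.7 kcal/mol above the complex of the two partners; S1-C3 measures 2.59 Å (bond order 0.38), C3-N5 measures 2.08 Å (0.39). The step has a barrier of 20.7 kcal/mol above the complex of the two partners, in electronic energy at B3LYP-D3(BJ)/ma-def2-SVP (with p functions on hydrogen) in a conductor-like polarizable continuum model of acetonitrile. Beside it stands a barrier of 27.7 kcal/mol above the complex of the two partners, in electronic energy at ωB97M-V/def2-TZVP//B3LYP-D3(BJ)/ma-def2-SVP (with p functions on hydrogen) in a conductor-like polarizable continuum model of acetonitrile.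

The bond orders at this point lead to a further question. How far have S1-C3 and C3-N5 come on their way at this transition state? Early or late is judged here by the bond orders: on average the two forming and breaking bonds have come 48% of their way at the transition state (early under 40%, late over 60%), which makes it central; the place on the way, in per cent of the stretch, is a second measure.

Past the transition state, the same three atoms remain the ones to watch, with S1 on one side of C3 and N5 on the other. What do S1-C3 and C3-N5 look like further along the stretch? Once 73% of the stretch of the path in which the bonds change lies behind, the electronic energy at B3LYP-D3(BJ)/ma-def2-SVP (with p functions on hydrogen) in a conductor-like polarizable continuum model of acetonitrile has come to 13.5 kcal/mol above the complex of the two partners; S1-C3 measures 2.29 Å (bond order 0.70), C3-N5 measures 2.41 Å (0.12). At 73% of that stretch the path is not yet at its end: the energy there lies 23.0 kcal/mol above the minimum at the product end of the path. The calculation finds a reaction energy that comes to -9.5 kcal/mol between the minima at the two ends of the path, in electronic energy at B3LYP-D3(BJ)/ma-def2-SVP (with p functions on hydrogen) in a conductor-like polarizable continuum model of acetonitrile.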